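Look at the labels in `C[Se@@:4]([CH2:6][C:9](c1ccncc1)=[CH2:2])=[O:8]>>C[Se:4][O:8][CH2:2][C:9](c1ccncc1)=[CH2:6]`: which bonds do you have to make, and which do you have to break? The step drawn here, read from left to right, is a [2,3]-sigmatropic rearrangement of an allylic sulfoxide or selenoxide (the Mislow-Evans type). The bond you make is C2-O8, and the bond you break is C6-Se4.

What are you holding on the left? `[CH2:2]=[C:9]([CH2:6][Se@:4](C)=[O:8])c1ccncc1` is a selenoxide: Se4 carries a methyl group, the oxygen O8 through a double bond, and the methylene carbon C6. C6 is joined to C9, and C9 bears a pyridine ring, attached through the ring carbon opposite the nitrogen, and a double bond to the methylene end C2. Se4 is drawn as a stereocentre on this side.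

And on the right? `[CH2:6]=[C:9]([CH2:2][O:8][Se:4]C)c1ccncc1` is a methyl selenenate ester of an allylic alcohol: O8 stands between Se4 and C2, with a single bond to each. Se4-O8 drops to a single bond. Se4 holds the methyl group and O8, and no stereocentre is drawn there. Can you find the double bond of the product? C2-C9 drops to a single bond, and C9-C6 rises to a double bond, with C6 as the methylene end.

Reaction energies are differences between the reactant and the product, each at its lowest located minimum; one set of geometries, optimised at B3LYP-D3(BJ)/def2-SVP, serves both levels; all energies are electronic energies in the gas phase. The reaction energy of this step is -18.1 kcal/mol at B3LYP-D3(BJ)/def2-SVP, -14.1 kcal/mol at ωB97M-V/def2-TZVP; that is a shift of +4.0 kcal/mol. Over 139 counted steps of this class, the same change of level shifts the reaction energy by +8.8 kcal/mol in the median, by +2.1 kcal/mol to +10.7 kcal/mol in eight of ten; this step, one of those counted, lies inside that span. For a further step in this class, its reaction energy at B3LYP-D3(BJ)/def2-SVP plus 8.8 kcal/mol stands for the one at ωB97M-V/def2-TZVP, allowing 6.7 kcal/mol, as far as that span reaches from the median; such a margin covers the move from one level to the other and says nothing of the error left at the second. Applied to this step, the rule turns -18.1 kcal/mol into -9.3 kcal/mol (plus 8.8 kcal/mol); the value computed at ωB97M-V/def2-TZVP is -14.1 kcal/mol, 4.8 kcal/mol away, inside the margin.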